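The bonds to be made and broken carry their atom labels in this drawing: `C[Se@:9](=[O:2])[C@:6](C)(c1ccccc1)[CH3:1]>>C[Se:9][OH:2].C[C:6](c1ccccc1)=[CH2:1]`. The step drawn here, read from left to right, is a selenoxide syn elimination.

H1-O2 is the new bond. H1-C1 breaks and C6-Se9 breaks, so two bonds are lost in the same step, and C1-C6 rises to a double bond.

The left side holds one neutral molecule, and no atom in it is drawn with a formal charge. Se9 is the heart of it. This selenium carries a methyl group, the oxygen O2 on a double bond, and the carbon C6, and the drawing gives Se9 a defined configuration. C6 has no hydrogen of its own. It bears Se9, a phenyl ring, an unlabelled methyl group and C1. C1 is a methyl carbon too, with three hydrogens, and H1 is one of those three. So C6 holds two methyl groups as drawn, and the labels single out one of them as the reacting one. The phenyl ring has six carbons, and none of them carries a label. Counted along the bonds of the reactant, the way from O2 to H1 runs over Se9, C6 and C1.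

The right side holds two separate molecules. One is a small selenium compound: Se9 now bears just its methyl group and O2, the link between these two atoms is drawn single, and O2 carries the former H1. The other is an alkene: C1 is now a methylene end with two hydrogens, joined by the new double bond to C6, and C6 now bears the phenyl ring and the unlabelled methyl group beside it.

In this class one molecule passes through the saddle point; level, geometries and harmonic frequencies: B3LYP-D3(BJ)/def2-SVP; an ideal gas, 298.15 K, 1 atm; barriers count from the reactant at its lowest located minimum. From electronic to Gibbs free energy a barrier adds three changes: zero-point energy, thermal enthalpy, and entropy times minus the temperature. This reaction's barrier: 15.1 kcal/mol in electronic energy, 11.9 kcal/mol in free energy; the correction is -3.2 kcal/mol. 69 reactions counted for the class: a median correction of -3.6 kcal/mol, four in five between -4.3 kcal/mol and -3.0 kcal/mol; here it lies inside that range. Among these reactions a correction of -3.6 kcal/mol brought the electronic barrier to the one in free energy, within a margin of 0.7 kcal/mol, in at least four cases in five. For this reaction the median correction gives 11.5 kcal/mol, the computed barrier 11.9 kcal/mol: a gap of 0.4 kcal/mol, inside the margin. B3LYP-D3(BJ)/def2-SVP puts this step's electronic barrier too low: on the same geometries ωB97M-V/def2-TZVP gives 25.0 kcal/mol.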